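`COC(=O)c1ccc([CH2:1][CH2:6][O:2][CH:5]=[O:7])cc1>>COC(=O)c1ccc([CH:1]=[CH2:6])cc1.[O:2]=[CH:5][OH:7]`

`CCC[CH2:1][CH2:6][O:2][CH:5]=[O:7]>>CCC[CH:1]=[CH2:6].[O:2]=[CH:5][OH:7]`

The two reactions shown share their class: either one, taken from left to right as drawn, is an ester pyrolysis (syn elimination of an acid from a carboxylic or carbonic ester).

One group sets the two reactions apart: on C1, the 4-(methoxycarbonyl)phenyl member carries a benzene ring with a methyl ester para to C1, and the propyl member carries a straight chain of three carbons. On the left-hand side of each reaction stands one molecule, a formate ester. Its formyl carbon C5 is double-bonded to O7 and single-bonded to O2; O2 is joined to the methylene carbon C6, C6 to C1, and C1 holds H1. On the right-hand side stand two molecules: a terminal alkene and formic acid. The same bonds change in both reactions. The right-hand side has a new bond, H1-O7, which the left-hand side lacks. H1-C1 is lost, and C6-O2 is lost, which separates the two molecules. C1-C6 rises to a double bond. O2-C5 rises to a double bond and C5-O7 drops to a single bond, so the two oxygens trade roles: in the acid, O2 is the carbonyl oxygen and O7 the hydroxyl oxygen. On both sides the changed group sits directly on C1, itself an atom whose bonds change; on the right-hand side C1 is the inner carbon of the double bond and C6 its methylene end.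

The four reaction energies are computed at B3LYP-D3(BJ)/def2-SVP for the gas phase; a reaction energy is, for both members, the difference between the separate, relaxed molecules of the two sides, left-hand side subtracted from right-hand side; lower means further towards the negative; at 1.0 kcal/mol or less apart, two reaction energies are too close to call; reactants and products keep the structures optimised at B3LYP-D3(BJ)/def2-SVP, where their harmonic frequencies are computed as well; zero-point correction means adding, for each molecule, the energy that its harmonic vibrations keep at absolute zero.

Taken in electronic energy, the reaction energy is 17.5 kcal/mol in the 4-(methoxycarbonyl)phenyl member's case and 20.4 kcal/mol in the propyl member's, so that the 4-(methoxycarbonyl)phenyl member lies 2.9 kcal/mol lower.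

In the zero-point-corrected energy, 14.2 kcal/mol is computed as the reaction energy of the 4-(methoxycarbonyl)phenyl member, 16.9 kcal/mol as that of the propyl member: the 4-(methoxycarbonyl)phenyl member is lower in reaction energy by 2.7 kcal/mol.

On paper, the propyl member's reaction forwards and the 4-(methoxycarbonyl)phenyl member's backwards add up to an exchange, whose energy is the propyl member's reaction energy less the 4-(methoxycarbonyl)phenyl member's.

The shifts from electronic energy to the zero-point-corrected energy are -3.3 kcal/mol (the 4-(methoxycarbonyl)phenyl member) and -3.5 kcal/mol (the propyl member); with its sign, the difference is +2.9 kcal/mol before and +2.7 kcal/mol after the change, 0.2 kcal/mol apart.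

Within the class (156 counted pairs from 168 reactions), a pair's difference changes by a median of 0.2 kcal/mol, against 3.0 kcal/mol for a reaction energy alone, both as sizes; in eight pairs out of ten the change is 0.4 kcal/mol or less; 87 pairs can be ranked in electronic energy, and in the zero-point-corrected energy the ranking is unchanged in 84, reversed in none and lost, as too close, in 3; this pair is part of that count.

If the pair is a new one of this class, no correction is applied: the difference in electronic energy is taken over in the zero-point-corrected energy, and eight times out of ten that misses by 0.4 kcal/mol or less; of the 87 ranked pairs the ranking survives in 84; the 0.2 kcal/mol of a difference compares with 3.0 kcal/mol for a reaction energy on its own: at least double; the 0.4 kcal/mol reflects how the differences scatter, not how accurate the harmonic treatment is.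

The rule, applied to this pair, misses by 0.2 kcal/mol, within the 0.4 kcal/mol allowed; the 4-(methoxycarbonyl)phenyl member stays the lower member, in electronic energy and in the zero-point-corrected energy.

How often such an estimate holds was counted on some computed cases of the class; for further cases it may hold less often.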